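`CC[CH:2]=[N+:6]=[N-:4].c1coc([C:1]#[CH:8])n1>>CC[C@@H:2]1[N:6]=[N:4][C:1](c2ncco2)=[CH:8]1`

`CC[CH:2]=[N+:6]=[N-:4].FC(F)[C:1]#[CH:8]>>CC[C@H:2]1[N:6]=[N:4][C:1](C(F)F)=[CH:8]1`

As drawn, from left to right, either reaction is a 1,3-dipolar cycloaddition of a diazo compound to an alkyne.

The oxazol-2-yl member and the difluoromethyl member share one diazo compound: C2 carries an ethyl group and a hydrogen and is joined to the central nitrogen N6, which is joined in turn to the terminal nitrogen N4. The formal charges are positive on N6 and negative on N4. Each alkyne has a hydrogen on C8 and a substituent on C1. In both reactions two bonds form, C2-C8 and N4-C1, and none breaks. C2-N6 drops to a single bond, and C8-C1 drops to a double bond. The atoms C2, N6, N4, C1 and C8 close into a ring of five. The one group changed stands directly on C1, an atom that receives a new bond. In the oxazol-2-yl member it is an oxazole ring of five atoms, attached through the carbon between its oxygen and its nitrogen; in the difluoromethyl member it is a single carbon bearing two fluorines and a hydrogen. Each product is a five-membered ring with a double bond between N6 and N4 and another between C8 and C1. Its saturated atom C2 keeps the ethyl group and the hydrogen, and C1 keeps the varied group.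

The zero of both barriers is the separated molecules; which barrier is the lower is said only for gaps over 1.0 kcal/mol; the numbers compared are electronic energies in the gas phase; the energies at both levels rest on the geometries optimised at B3LYP-D3(BJ)/def2-SVP.

At B3LYP/def2-SVP the barrier is 13.8 kcal/mol for the oxazol-2-yl member and 12.4 kcal/mol for the difluoromethyl member; the difluoromethyl member's is the lower by 1.4 kcal/mol.

At B3LYP-D3(BJ)/def2-SVP, the oxazol-2-yl member has a barrier of 7.3 kcal/mol and the difluoromethyl member one of 6.9 kcal/mol: the two lie 0.4 kcal/mol apart, too close to call.

Between B3LYP/def2-SVP and B3LYP-D3(BJ)/def2-SVP the two barriers move by -6.5 kcal/mol (the oxazol-2-yl member) and -5.5 kcal/mol (the difluoromethyl member); taken as the difluoromethyl member's barrier less the oxazol-2-yl member's, the gap is -1.4 kcal/mol at B3LYP/def2-SVP and -0.4 kcal/mol at B3LYP-D3(BJ)/def2-SVP, a move of 1.0 kcal/mol.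

Across 327 counted pairs of 313 reactions in this class, the same change of level moves a barrier by 6.9 kcal/mol in the median and a pair's gap by 0.7 kcal/mol, sizes without sign; eight of ten gaps move by 1.8 kcal/mol or less; the order that is called at B3LYP/def2-SVP, in 238 pairs, stands at B3LYP-D3(BJ)/def2-SVP in 184, is turned round in 11 and is too close to call in 43; this pair is among those counted.

If a further pair of this class is in question, the gap at B3LYP/def2-SVP stands for the gap at B3LYP-D3(BJ)/def2-SVP, give or take 1.8 kcal/mol in eight cases of ten; a barrier by itself moves by 6.9 kcal/mol in the median, at least twice as far as a gap (0.7 kcal/mol); these numbers leave aside how near either level comes to the truth.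

For this pair the gap's move is 1.0 kcal/mol: within the 1.8 kcal/mol that covers eight cases of ten; the order of the two is called at B3LYP/def2-SVP and too close to call at B3LYP-D3(BJ)/def2-SVP.

How often such an estimate holds was counted on some computed cases of the class; for further cases it may hold less often.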